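`C[CH:6]=[N+:5]=[N-:1].C[C:9](Oc1ccccc1)=[CH2:7]`

What sits on the reacting atoms? The diazo carbon C6 carries a methyl group and a hydrogen, C9 of the alkene carries a methyl group and a phenoxy group, and C7 is a bare methylene end. The reaction as drawn is `C[CH:6]=[N+:5]=[N-:1].C[C:9](Oc1ccccc1)=[CH2:7]>>C[C@@H:6]1[N:5]=[N:1][CH2:7][C@@:9]1(C)Oc1ccccc1`. The step drawn here, read from left to right, is a 1,3-dipolar cycloaddition of a diazo compound to an alkene. C6-C9 and N1-C7 form, C9-C7 and C6-N5 drop to single bonds, and a ring of five atoms closes.

What can be asked of these structures before any energy is known? The forecaster reasoned that the oxygen lone pair at C9 would push electron density into the double bond. It judged that this alkene should be a poor partner for a nucleophilic diazo compound. The forecaster argued that a new bond between two substituted carbons should cost further energy. It concluded that the barrier should stand above that of the parent dipole with a bare alkene. The forecaster reasoned that trading the alkene pi bond for two new sigma bonds should release much energy. It expected the lost conjugation between oxygen and alkene to trim that release. It expected the quaternary centre at C9 to trim it as well.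

How high is the barrier, and in what currency? Energies are given in electronic energy at ωB97M-V/def2-TZVP//B3LYP-D3(BJ)/def2-SVP in the gas phase and a barrier is counted from the separated molecules, unless something else is named. The calculation places the saddle point at a 19.5 kcal/mol barrier above the separated molecules, in electronic energy at ωB97M-V/def2-TZVP//B3LYP-D3(BJ)/def2-SVP in the gas phase. The blind forecast of 19.0 kcal/mol for the barrier in electronic energy above the separated molecules at ωB97M-V/def2-TZVP//B3LYP-D3(BJ)/def2-SVP in the gas phase proved 0.5 kcal/mol too low, which counts as a hit.

Can that bare figure be trusted as the whole answer? Zero-point energy is the vibrational energy that a molecule keeps even in its lowest state. With this term included, the step shows a 20.9 kcal/mol barrier above the separated molecules, in electronic energy with zero-point energy at ωB97M-V/def2-TZVP//B3LYP-D3(BJ)/def2-SVP in the gas phase. Enthalpy brings a 20.0 kcal/mol barrier above the separated molecules, in enthalpy at ωB97M-V/def2-TZVP//B3LYP-D3(BJ)/def2-SVP in the gas phase. What happens with free energy? The step then requires a 34.7 kcal/mol barrier above the separated molecules, in free energy (harmonic, 1 atm) at ωB97M-V/def2-TZVP//B3LYP-D3(BJ)/def2-SVP in the gas phase. Does the treatment of low modes matter? That treatment gives a 34.8 kcal/mol barrier above the separated molecules, in free energy (low modes after Grimme, 1 atm) at ωB97M-V/def2-TZVP//B3LYP-D3(BJ)/def2-SVP in the gas phase. And the standard state? The harmonic treatment there gives a 32.8 kcal/mol barrier above the separated molecules, in free energy (harmonic, 1 M) at ωB97M-V/def2-TZVP//B3LYP-D3(BJ)/def2-SVP in the gas phase. The low-mode treatment gives a 32.9 kcal/mol barrier above the separated molecules, in free energy (low modes after Grimme, 1 M) at ωB97M-V/def2-TZVP//B3LYP-D3(BJ)/def2-SVP in the gas phase.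

Where does the step lead? The path ends with a -33.0 kcal/mol reaction energy between the minima at the two ends of the path, in electronic energy at ωB97M-V/def2-TZVP//B3LYP-D3(BJ)/def2-SVP in the gas phase. The geometry method gives a -24.9 kcal/mol reaction energy between the minima at the two ends of the path, in electronic energy at B3LYP-D3(BJ)/def2-SVP in the gas phase. The relaxed molecules show a -35.8 kcal/mol reaction energy between the separate, relaxed molecules of the two sides, in electronic energy at ωB97M-V/def2-TZVP//B3LYP-D3(BJ)/def2-SVP in the gas phase. The blind forecast of -31.0 kcal/mol for the reaction energy in electronic energy between the separate, relaxed molecules of the two sides at ωB97M-V/def2-TZVP//B3LYP-D3(BJ)/def2-SVP in the gas phase proved 4.8 kcal/mol too high.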